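What has to happen to the skeleton of `[H]/[N:9]=[C:4](\C)[C:5](C)([C:7]#C)[OH:8]` before it becomes `C#[C:7][C:4](C)([NH2:9])[C:5](C)=[O:8]`? Read the labels. C4-C7 forms and N9-H8 forms. C5-C7 breaks and O8-H8 breaks. The ethynyl group, attached through C7, leaves the carbinol carbon C5 and arrives at the imine carbon C4, while H8 leaves the hydroxyl oxygen O8 and arrives at the imine nitrogen N9. Two further bonds change their drawn order. C5-O8 rises to a double bond. C4-N9 drops to a single bond. The hydroxy imine has thus turned into an amino ketone, and every atom that takes part sits on or next to the C4-C5 axis.

How are these atoms arranged at the top of the path? At the saddle point the reacting atoms form a ring of six atoms. The saddle point and the minima on both sides were optimised at B3LYP-D3(BJ)/def2-SVP in the gas phase; every other level named below is a single point on those geometries.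

A sceptic now has several things to ask. How high is the barrier at the level that found the geometries? What do the other levels make of the same stationary points? And by how much does the number move from one level to the next? Before any energy can answer, its convention has to be fixed: what follows is electronic energy at B3LYP-D3(BJ)/def2-SVP in the gas phase wherever nothing else is named, with each barrier counted from the minimum at the reactant end of the path.

The height comes as the opening matter. The calculation gives a barrier in electronic energy above the minimum at the reactant end of the path at B3LYP-D3(BJ)/def2-SVP in the gas phase that comes to 38.0 kcal/mol. A single point on the same stationary points then yields a barrier in electronic energy above the minimum at the reactant end of the path at M06-2X/def2-TZVP//B3LYP-D3(BJ)/def2-SVP in the gas phase that comes to 40.8 kcal/mol. The remaining level yields a barrier in electronic energy above the minimum at the reactant end of the path at ωB97M-V/def2-TZVP//B3LYP-D3(BJ)/def2-SVP in the gas phase that comes to 40.1 kcal/mol.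

Where does the product end of the path lie? The calculation gives a -5.7 kcal/mol reaction energy in electronic energy between the minima at the two ends of the path at B3LYP-D3(BJ)/def2-SVP in the gas phase. The next level in the same order returns a -4.9 kcal/mol reaction energy in electronic energy between the minima at the two ends of the path at M06-2X/def2-TZVP//B3LYP-D3(BJ)/def2-SVP in the gas phase. The remaining one returns a -5.4 kcal/mol reaction energy in electronic energy between the minima at the two ends of the path at ωB97M-V/def2-TZVP//B3LYP-D3(BJ)/def2-SVP in the gas phase.

What remains open is the size of each displacement of the barrier. According to the calculation, set against B3LYP-D3(BJ)/def2-SVP, M06-2X/def2-TZVP//B3LYP-D3(BJ)/def2-SVP raises the barrier, counted from the minimum at the reactant end of the path, by 2.7 kcal/mol, both in electronic energy in the gas phase. In the same way, set against B3LYP-D3(BJ)/def2-SVP, ωB97M-V/def2-TZVP//B3LYP-D3(BJ)/def2-SVP raises the barrier, counted from the minimum at the reactant end of the path, by 2.1 kcal/mol, both in electronic energy in the gas phase.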